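Which groups sit on or next to the reacting atoms? The drawn reaction is the place to read that: `CC(=O)[N-:2][N+:8](C)=[CH2:7].COC(=O)O[CH:6]=[CH2:4]>>COC(=O)O[C@H:6]1[N:2](C(C)=O)[N:8](C)[CH2:7][CH2:4]1`.

As drawn, from left to right, this step is a 1,3-dipolar cycloaddition of an azomethine imine to an alkene.

What does the first molecule carry? In `CC(=O)[N-:2][N+:8](C)=[CH2:7]` an acetyl group sits on N2, the atom with the formal negative charge. N8, its neighbour, has the formal positive charge and a methyl group, and it is double-bonded to C7, a methylene end.

What does the second molecule carry? In `COC(=O)O[CH:6]=[CH2:4]` the double bond joins C6 to C4. C6 holds the methoxycarbonyloxy group through an oxygen atom, and C4 is a methylene end with no substituent.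

Which atoms become bonded? Two bonds form. C7-C4 joins the two methylene ends, and N2-C6 joins the nitrogen with the acetyl group to the alkene carbon with the oxygen substituent. C7-N8 drops to a single bond, and C4-C6 drops to a single bond. Neither of these two breaks.

What stands on the product side? `COC(=O)O[C@H:6]1[N:2](C(C)=O)[N:8](C)[CH2:7][CH2:4]1` is one molecule, a saturated five-membered ring in which N2 and N8 are neighbours. No formal charge remains on either nitrogen. C6 is a stereocentre, and the drawing shows one of its two configurations.

In this class two molecules become one; the level is B3LYP-D3(BJ)/def2-SVP in the gas phase, for geometries and harmonic frequencies too; both reaction energies are taken between the separate, relaxed molecules of the two sides, the reactant side's energy being taken off the product side's; free energies are for ideal gases at 298.15 K, each species at 1 atm. This step's reaction energy is -49.5 kcal/mol in electronic energy and -30.6 kcal/mol in free energy: a correction of +18.9 kcal/mol. Two molecules end as one, so free motion has turned into vibration: the entropy term alone comes to +15.4 kcal/mol; zero-point energy and thermal enthalpy make up the other +3.5 kcal/mol of the correction. Across all classes, over 22,021 computed steps in which two molecules become one (none larger than 28 non-hydrogen atoms), the corrections centre on a median of +18.1 kcal/mol, with four in five between +16.1 kcal/mol and +19.7 kcal/mol; for a step whose class is not counted, that gives: electronic reaction energy plus 18.1 kcal/mol, margin 2.0 kcal/mol. That margin comes from the classes counted, most of them cycloadditions, and does not hold for every class: many steps that join two molecules add only about 15 kcal/mol. Set apart as this class, 238 counted steps show a median correction of +18.7 kcal/mol, with +17.7 kcal/mol to +19.7 kcal/mol for four in five; this step lies inside that range. For a further step of the class: add 18.7 kcal/mol to its electronic reaction energy to obtain the one in free energy; margin 1.0 kcal/mol, as far as that range reaches from the median; both margins are on the correction between the two kinds of energy, neither on the level's own error. On this step the coarser rule gives -31.4 kcal/mol against -30.6 kcal/mol computed: 0.8 kcal/mol apart, inside the coarser rule's margin of 2.0 kcal/mol. The class's rule, worked likewise: -49.5 kcal/mol plus 18.7 kcal/mol gives -30.8 kcal/mol, 0.2 kcal/mol from the computed -30.6 kcal/mol, inside the class's margin of 1.0 kcal/mol; of the two the class's rule lands nearer.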